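In `C[C:4](C)=[CH2:6]` two methyl groups sit on C4, and C6 is a methylene end. In `C1C[N+:2]([O-:7])=[CH:5]C1` the oxygen O7 sits on N2, with a formal negative charge on O7 and a formal positive charge on N2. N2 is double-bonded to C5, which carries one hydrogen, and both atoms belong to a five-membered ring.

The reaction as drawn is `C1C[N+:2]([O-:7])=[CH:5]C1.C[C:4](C)=[CH2:6]>>C[C:4]1(C)[O:7][N:2]2CCC[C@@H:5]2[CH2:6]1`.

As drawn, from left to right, this step is a 1,3-dipolar cycloaddition of a nitrone to an alkene.

Which bonds change across the arrow? The new bonds are C5-C6 and O7-C4, so the methylene end goes to the ring carbon and the oxygen goes to the carbon with the two methyl groups. C5-N2 drops to a single bond, and C6-C4 drops to a single bond. The product has a second five-membered ring, which shares C5-N2 with the old one.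

Where was the geometry found? The saddle point and the minima on both sides were optimised at B3LYP-D3(BJ)/def2-SVP, and the reacting atoms form a ring of five atoms at the saddle point. Every other level here is a single point on those geometries.

How high is that saddle point? Energies are given in electronic energy at B3LYP-D3(BJ)/def2-SVP in the gas phase and a barrier is counted from the separated molecules, unless something else is named. Reaching it takes a barrier that comes to 8.2 kcal/mol in electronic energy above the separated molecules at B3LYP-D3(BJ)/def2-SVP in the gas phase.

And what does the whole step amount to? The two sides are separated by a reaction energy that comes to -30.0 kcal/mol in electronic energy between the separate, relaxed molecules of the two sides at B3LYP-D3(BJ)/def2-SVP in the gas phase.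

What happens to these numbers with another functional on the same basis set? On the same geometries the first of these levels has a barrier that comes to 10.4 kcal/mol in electronic energy above the separated molecules at ωB97X-D/def2-SVP//B3LYP-D3(BJ)/def2-SVP in the gas phase. For the whole step it has a reaction energy that comes to -36.5 kcal/mol in electronic energy between the separate, relaxed molecules of the two sides at ωB97X-D/def2-SVP//B3LYP-D3(BJ)/def2-SVP in the gas phase. Going from B3LYP-D3(BJ)/def2-SVP to ωB97X-D/def2-SVP//B3LYP-D3(BJ)/def2-SVP, in electronic energy in the gas phase, raises the barrier, counted from the separated molecules, by 2.2 kcal/mol.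

What if the basis set changes as well? On the same geometries the next level has a barrier that comes to 11.9 kcal/mol in electronic energy above the separated molecules at PBE0-D3(BJ)/def2-TZVP//B3LYP-D3(BJ)/def2-SVP in the gas phase. Its value for the whole step is a reaction energy that comes to -31.1 kcal/mol in electronic energy between the separate, relaxed molecules of the two sides at PBE0-D3(BJ)/def2-TZVP//B3LYP-D3(BJ)/def2-SVP in the gas phase. Going from B3LYP-D3(BJ)/def2-SVP to PBE0-D3(BJ)/def2-TZVP//B3LYP-D3(BJ)/def2-SVP, in electronic energy in the gas phase, raises the barrier, counted from the separated molecules, by 3.7 kcal/mol.

One level remains. On the same geometries the last level has a barrier that comes to 12.5 kcal/mol in electronic energy above the separated molecules at M06-2X/6-311+G(d,p)//B3LYP-D3(BJ)/def2-SVP in the gas phase. Across the arrow it has a reaction energy that comes to -35.2 kcal/mol in electronic energy between the separate, relaxed molecules of the two sides at M06-2X/6-311+G(d,p)//B3LYP-D3(BJ)/def2-SVP in the gas phase. Going from B3LYP-D3(BJ)/def2-SVP to M06-2X/6-311+G(d,p)//B3LYP-D3(BJ)/def2-SVP, in electronic energy in the gas phase, raises the barrier, counted from the separated molecules, by 4.3 kcal/mol.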